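Start with the groups at the reacting atoms, as drawn in `CS(=O)(=O)[N:7]=[N+:3]=[N-:5].Fc1ccc([C:8]#[CH:1])cc1>>CS(=O)(=O)[n:7]1[n:3][n:5][c:8](-c2ccc(F)cc2)[cH:1]1`. On the azide side, N7 carries the methanesulfonyl group: a sulfur with two doubly bonded oxygens and a methyl group on it, tied straight to N7. N3 is the central nitrogen, drawn with the plus charge, and it bears no substituent, just its two nitrogen neighbours. N5 is the terminal nitrogen, drawn with the minus charge, and nothing else is attached to it. So the one substituent on the chain of three nitrogens is the sulfonyl group, and it stands at N7. On the alkyne side, the molecule is a terminal alkyne: C1 carries a hydrogen, C8 carries the para-fluorophenyl ring. The fluorine stands on the ring carbon para to the one joined to C8, so it is next to no reacting atom.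

The step drawn here, read from left to right, is a 1,3-dipolar cycloaddition of an azide to an alkyne.

Now the bookkeeping. Two bonds form: N7-C1 and N5-C8. Keep the pairing straight, note to self: the nitrogen with the sulfonyl group goes to the carbon with the hydrogen, and the bare terminal nitrogen goes to the carbon with the aryl ring. Nothing breaks outright, since each pair of atoms bonded in the reactants is still bonded in the product. C1-C8 is drawn as a triple bond in the alkyne and as a ring bond in the product. N7-N3 and N3-N5 are each drawn as a double bond in the azide and likewise as a ring bond in the product.

The product is a triazole, with a five-membered ring of three nitrogens and two carbons. Going round it: N7, N3, N5, C8, C1, and back to N7. The sulfonyl group stays on N7, the aryl ring stays on C8, the hydrogen stays on C1. The charges drawn on N3 and N5 are gone, and the product is drawn neutral throughout. The sulfur-oxygen bonds, the methyl group and the fluorophenyl ring are untouched as drawn.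

A bond's progress is the share made of its change in Wiberg bond order from end to end of the path; the energies, electronic, in the gas phase, at B3LYP-D3(BJ)/def2-SVP, count from the complex of the two partners. 22.2 kcal/mol up to the saddle point, -61.1 kcal/mol from end to end of the path. At the saddle point N7-C1 measures 2.16 Å (bond order 0.28) and N5-C8 measures 2.24 Å (bond order 0.28). On the mean the two forming bonds have come 22% of their way at the saddle point; the 204 steps of its class computed alike show a median of 22%, eight of ten between 21% and 24%: this step lies at that median. Cut in two at their median reaction energy, -66.6 kcal/mol, these steps stand so: the more downhill half has its saddle points at a median of 21%, the other half at 22%: within a point of each other: in this class the two halves do not part; this step is of the less downhill half. From class to class: of the 167 classes computed alike, the third whose median reaction energies are the most downhill (-107.9 kcal/mol to -35.0 kcal/mol) has its classes' saddle points at a median of 26%, the middle third 39%, the third at the uphill end (-7.8 kcal/mol to +38.4 kcal/mol) 51%; this step's class, at -66.6 kcal/mol, is of the first third; for related steps textbooks know this direction, the more downhill the earlier the saddle point, as the Hammond postulate. A next step of this step's class has 2 points to allow for around the class's median: eight of ten or more of its steps keep within that.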